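Read as drawn, the starting structure `O[c:2]1[cH:5][nH][o:3][c:7]1=[O:9]` is a five-membered ring that holds a ring oxygen O3 next to a ring nitrogen bearing a hydrogen. C7 is bonded to O3 and carries the exocyclic oxygen O9. C2, the neighbour of C7, bears a hydroxyl group. C5 carries a hydrogen and lies between C2 and the ring nitrogen. O3 is therefore attached to the nitrogen on one side and to the carbonyl carbon C7 on the other.

Both routes considered in this case share one set of bond changes. C7-O3 breaks, and C5-O3 forms, so O3 ends in a three-membered ring with C5 and the nitrogen. The fragment left behind is a chain in which C2 is drawn doubly bonded to C7 and C7 doubly bonded to O9, with the hydroxyl group still on C2. The whole change is written `O[c:2]1[cH:5][nH][o:3][c:7]1=[O:9]>>O[C:2]([CH:5]1N[O:3]1)=[C:7]=[O:9]`. The two routes go by the names path 2 and path 1. Path 2 ends at `[O:9]=[C:7]=[C:2](O)[CH:5]1N[O:3]1`, drawn with no configuration at C5, and path 1 ends at `[O:9]=[C:7]=[C:2](O)[C@H:5]1N[O:3]1`, where C5 is drawn as a defined stereocentre. The two paths are one and the same reaction, which gives both enantiomers, and any gap between their numbers comes only from the shapes of the structures computed, not from the hand or stereo mark drawn. At each transition state four of the five labelled atoms form a ring, and one changing bond lies outside it: C7-O9, whose computed bond order changes although it is drawn double in both reactant and product.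

Three questions are open. Which of the two bonds to O3 has come further at each saddle point? Where along its path does each transition state lie? How high is each barrier from the common reactant minimum?

On the matter of progress, by bond order is meant the Wiberg bond order in the IAO basis, at B3LYP-D3(BJ)/def2-SVP. On path 2, C7-O3 is further along than C5-O3 at the transition state of path 2. On path 1, C7-O3 is further along than C5-O3 at the transition state of path 1. As for location, the transition state is central in both paths. Set side by side, the two paths are about the same in the mean share of their change in bond order that the two forming and breaking bonds have made, the share of its change in bond order that C5-O3 has made, the share of its change in bond order that C7-O3 has made and the synchronicity, all at the transition state.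

For the energies, the level is ωB97M-V/def2-TZVP//B3LYP-D3(BJ)/def2-SVP in the gas phase and the energies are given in electronic energy, unless something else is named; a barrier is counted from the minimum at the reactant end of the path. The calculation finds that the barrier in electronic energy above the minimum at the reactant end of the path at ωB97M-V/def2-TZVP//B3LYP-D3(BJ)/def2-SVP in the gas phase on path 1, 87.3 kcal/mol, and that on path 2, 87.4 kcal/mol, are about the same. For the gap itself, the barrier in electronic energy above the minimum at the reactant end of the path at ωB97M-V/def2-TZVP//B3LYP-D3(BJ)/def2-SVP in the gas phase of path 2 and that of path 1 lie 0.1 kcal/mol apart, which counts as about the same. At the level of the geometries, path 2 has an 88.3 kcal/mol barrier in electronic energy above the minimum at the reactant end of the path at B3LYP-D3(BJ)/def2-SVP in the gas phase on path 2. Path 1 has an 88.5 kcal/mol barrier in electronic energy above the minimum at the reactant end of the path at B3LYP-D3(BJ)/def2-SVP in the gas phase on path 1.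

What of the two product minima, which differ as drawn only at C5? In the computed profiles, the reaction energy in electronic energy between the minima at the two ends of the path at ωB97M-V/def2-TZVP//B3LYP-D3(BJ)/def2-SVP in the gas phase on path 1, 55.0 kcal/mol, and that on path 2, 55.7 kcal/mol, are about the same.

The verdict is stated as the calculation allows it: path 1 and path 2 lie close in energy, and since they are the same reaction there is no winner to name.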